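`CCOC(=O)[C:10]1=[C:9](C)[O:8][C:4](=[O:3])[C:6]1=[O:7]`

On the ring as drawn, C10 carries the ethyl ester group and C9 the methyl group, and these two carbons share the ring double bond. C4 and C6 are neighbouring carbonyl carbons, with O3 on C4 and O7 on C6, and the ring oxygen O8 links C4 to C9. The five-membered ring and its groups go into this change: `CCOC(=O)[C:10]1=[C:9](C)[O:8][C:4](=[O:3])[C:6]1=[O:7]>>CCOC(=O)[C:10]([C:9](C)=[O:8])=[C:6]=[O:7].[C-:4]#[O+:3]`. As drawn, from left to right, this step is a loss of carbon monoxide from a furan-2,3-dione to an alpha-oxoketene. Both bonds that break, O8-C4 and C4-C6, sit on C4, so C4 leaves with O3 while C6 keeps O7.

The forecaster reasoned that C4-C6 should be long and weak because it joined two carbonyl carbons. The forecaster argued that O8-C4 would resist stretching because the lone pair of O8 would donate into the C4 carbonyl. From the structures one would therefore expect C4-C6 to lengthen first, with O8-C4 following only once C4 had pulled away. The forecaster judged the step to be endothermic, so the transition state should sit midway. At that point C4-C6 should be largely broken and O8-C4 only partly stretched. The forecaster pictured a path with a single saddle that would run in two stages, separation from C6 and then release from O8. It expected the ester group on C10 and the methyl group on C9 to lower the barrier somewhat. The forecaster assumed that the step would still need heating, and it judged the barrier from that.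

Now the path itself. Barriers are counted from the minimum at the reactant end of the path; unless something else is named they are given in electronic energy, in the gas phase, at B3LYP-D3(BJ)/def2-SVP. By bond order is meant the Wiberg bond order in the IAO basis. The two bonds to watch are O8-C4 and C4-C6. 2% into the stretch of the path in which the bonds change, the electronic energy at B3LYP-D3(BJ)/def2-SVP in the gas phase stands at 4.1 kcal/mol above the minimum at the reactant end of the path; O8-C4 is 1.47 Å long (bond order 0.87), C4-C6 is 1.64 Å long (0.82).

Where does the transition state lie? The transition state lies at 51% of the stretch of the path in which the bonds change. The blind forecast that the transition state would be central does not hold: the two breaking bonds have made 71% of their change in bond order at the transition state, on average: by that measure (under 40% early, over 60% late) it is late; where it lies on the way, in per cent of the stretch, is another measure.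

Which of C4-C6 and O8-C4 goes first? The blind forecast that C4-C6 would change before O8-C4 along the path has the numbers leaning against it: they put O8-C4 ahead, though not by enough on every measure for a firm call. O8-C4 is half changed at 27% of the stretch of the path in which the bonds change, and C4-C6 is half changed at 41% of that stretch.

How high is the climb? The calculation gives a barrier of 27.5 kcal/mol in electronic energy above the minimum at the reactant end of the path at ωB97M-V/def2-TZVP//B3LYP-D3(BJ)/def2-SVP in the gas phase. On the path itself the climb comes out as a barrier of 27.9 kcal/mol in electronic energy above the minimum at the reactant end of the path at B3LYP-D3(BJ)/def2-SVP in the gas phase. The blind forecast of 33.0 kcal/mol for the barrier in electronic energy above the minimum at the reactant end of the path at B3LYP-D3(BJ)/def2-SVP in the gas phase lies 5.1 kcal/mol over the calculated value.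

As to the course of the bond changes, the blind forecast that the path would run in two stages does not hold: along the path the bonds change in one stage.

Beyond the saddle, C4 stays the atom to watch, with O8 and C6 as its neighbours. 74% into the stretch of the path in which the bonds change, the electronic energy at B3LYP-D3(BJ)/def2-SVP in the gas phase stands at 26.2 kcal/mol above the minimum at the reactant end of the path; O8-C4 is 2.29 Å long (bond order 0.12), C4-C6 is 2.44 Å long (0.12). At 74% of that stretch the path is not yet at its end: the energy there lies 9.9 kcal/mol above the minimum at the product end of the path. The step has a reaction energy of 16.3 kcal/mol in electronic energy between the minima at the two ends of the path at B3LYP-D3(BJ)/def2-SVP in the gas phase.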